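How high is the barrier in this step? Let us take the drawing first, and the answer will come at the end.

`[Rh+2:1]<-1<-2<-3<-4(<-[n:5]5c(cncc5-c5[cH:6]c6c(cc5)[nH]nc6C)N[C@H](CO)c5ccccc5)([O:3]C(C(C)(C)C)=[O:4])<-[c]5([c]1(C)[c]4([c-]3([c]25C)C)C)C>>[Rh+2:1]<-1<-2<-3<-4<-5(<-[O:3]=C(C(C)(C)C)[OH:4])([c:6]6c(-c7[n:5]1c(cnc7)N[C@H](CO)c1ccccc1)ccc1[nH]nc(C)c61)<-[c]1(C)[c]2([c]5([c-]4(C)[c]31C)C)C`

The drawing shows a metalation of an aromatic carbon by rhodium, with the proton passed to a bound carboxylate. Start at the metal, where N5, a ring nitrogen of a pyrazine, sits on Rh1. A neural network potential named OrbMol v2 gave both energies and geometries. At the start Rh1 bears pentamethylcyclopentadienyl and pivalate. O3 is the pivalate oxygen on Rh1, and O4 is its partner on the same carbon, next to a tertiary butyl group. The pyrazine carbon beside N5 carries an indazole, a benzene ring fused to a five-membered ring with a methyl group and a ring hydrogen on nitrogen. C6 belongs to the benzene ring of that indazole. It lies between the carbon that links to the pyrazine and a fusion carbon, and it holds H6. The other pyrazine carbon beside N5 carries an amino group, and that nitrogen leads to a stereocentre with a phenyl group and a hydroxymethyl group.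

In the drawing Rh1-C6 and H6-O4 form while C6-H6 breaks. At the finish, Rh1, N5, the pyrazine carbon, the link carbon and C6 form a five-membered ring, and O3 stays on Rh1 as O4 takes up H6.

What does the drawing leave open? Does C6 already touch the metal? It is not drawn, but at the start C6 is in contact with Rh1. What came before this step? Opening the carboxylate chelate comes before this step and is not in the barrier. What charge does the system carry? The complex carries a single positive charge overall, and no counterion was included.

Now follow the atoms through the three points. Rh1-C6 passes from 2.51 Å at the outset to 2.21 Å at the top and to 2.06 Å at the finish. C6-H6 moves from 1.10 Å at the outset to 1.36 Å at the top. H6-O4 runs from 1.28 Å at the top to 0.99 Å at the finish. The angle C6-H6-O4 measures 166° at the top. The angle O3-Rh1-C6 measures 100° at the top. The angle N5-Rh1-C6 passes from 76° at the top to 78° at the finish. At the outset Rh1-O3 is 2.07 Å, at the top 2.12 Å, at the finish 2.17 Å.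

OrbMol v2 was fitted to ωB97M-V/def2-TZVPD; a small network trained at this level on similar steps corrected its electronic energies. Does the moving hydrogen enter the count? Electronic energies hold no zero-point energy, while a hydrogen moves in this step.

Gas-phase electronic energy is meant, measured from the starting form. The answer to your question: the step has a barrier of 6.7 kcal/mol.

One initial conformer stands behind the barrier. The step ends 5.1 kcal/mol below its start, and that leaves 11.8 kcal/mol for the reverse step. Was the rest of the cycle computed?

The other steps of the cycle were not computed.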